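`CO[C:3]([O:7][CH2:1][C:2](c1cccc(F)c1)=[CH2:4])=[S:9]>>CO[C:3](=[O:7])[S:9][CH2:4][C:2](c1cccc(F)c1)=[CH2:1]`

`CO[C:3]([O:7][CH2:1][C:2](O[Si](C)(C)C)=[CH2:4])=[S:9]>>CO[C:3](=[O:7])[S:9][CH2:4][C:2](O[Si](C)(C)C)=[CH2:1]`

The pair shown is made of two reactions of a single class: each time, from left to right as drawn, a [3,3] rearrangement of an O-allylic thiono compound to the S-allylic thiolo compound, drawn as one step.

The 3-fluorophenyl member and the trimethylsiloxy member have the same labelled atoms, C1, C2, C3, C4, O7 and S9, joined in the same way on each side. On the left-hand side, C3 carries a methoxy group, the sulfur S9 by a double bond and the oxygen O7 by a single bond. O7 is bonded to the methylene carbon C1, C1 is bonded to C2, and C2 is bonded to the terminal methylene carbon C4 by a double bond. The right-hand side has a new bond, S9-C4, and O7-C1 is lost. There, C3-O7 is a double bond and S9-C3 a single bond, C1-C2 is a double bond and C2-C4 a single bond. C1 is now the terminal methylene carbon, and the sulfur links C3 to C4. The one group that is changed is the group on C2. In the 3-fluorophenyl member, a ring carbon of the fluorinated benzene ring is bonded to C2, and the fluorine stands on a ring carbon bonded to none of the labelled atoms. In the trimethylsiloxy member, an oxygen is bonded to C2, and that oxygen carries a silicon atom with three methyl groups. On each side the group stands on C2, an atom whose bonds change, between C1 and C4.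

Right-hand side less left-hand side, taken between the reactant and the product, each at its lowest located minimum: that is either member's reaction energy; the same structures, those optimised at B3LYP-D3(BJ)/def2-SVP, are used at both levels; only the level changes; the reaction energies stay electronic and in the gas phase; reaction energies are ranked with their signs, the more negative being the lower, and not ranked at 1.0 kcal/mol or less apart. At B3LYP/def2-SVP, -14.5 kcal/mol is computed as the reaction energy of the 3-fluorophenyl member, -15.5 kcal/mol as that of the trimethylsiloxy member, 1.0 kcal/mol from each other: no lower member is named. The reaction energies at B3LYP-D3(BJ)/def2-SVP are -15.1 kcal/mol (the 3-fluorophenyl member) and -17.1 kcal/mol (the trimethylsiloxy member); the trimethylsiloxy member's reaction energy is the lower of the two, by 2.0 kcal/mol. The trimethylsiloxy member's reaction energy less the 3-fluorophenyl member's equals the energy of an exchange on paper, in which the trimethylsiloxy member's reaction runs forwards and the 3-fluorophenyl member's backwards. Putting B3LYP-D3(BJ)/def2-SVP in place of B3LYP/def2-SVP shifts the 3-fluorophenyl member's reaction energy by -0.6 kcal/mol and the trimethylsiloxy member's by -1.6 kcal/mol; with its sign, the difference is -1.0 kcal/mol before and -2.0 kcal/mol after the change, 1.0 kcal/mol apart. From 121 reactions of this class 143 pairs were formed and counted: by size, reaction energies shift by 1.0 kcal/mol in the median and differences change by 1.1 kcal/mol; eight in ten differences change by no more than 2.0 kcal/mol; a lower member is named at B3LYP/def2-SVP in 73 pairs; at B3LYP-D3(BJ)/def2-SVP that member stays lower in 40, gives way in 3, and the call is too close in 30; the pairs counted for the class include this pair. On a further pair from this class, the difference at B3LYP/def2-SVP is kept as the estimate at B3LYP-D3(BJ)/def2-SVP, with 2.0 kcal/mol either way covering eight cases out of ten; the ranking is kept in 40 of 73 ranked pairs; single reaction energies are shifted no more than differences in this class: 1.0 kcal/mol against 1.1 kcal/mol in the median; the 2.0 kcal/mol reflects how the differences scatter, not how accurate either level is. Carried over unchanged, this pair's difference would be off by 1.0 kcal/mol, within the 2.0 kcal/mol allowed; and a ranking is possible at B3LYP-D3(BJ)/def2-SVP (the trimethylsiloxy member lower) but not at B3LYP/def2-SVP.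

How often such an estimate holds was counted on some computed cases of the class; for further cases it may hold less often.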